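The forecaster could see the structures, the bonds that change, the level and the medium. It could see no number of the calculation. The reaction as drawn is `C#[CH:7].C=[C:1](N)[N:8](C)C>>C#[C:7][N:8](C)C.C=[CH:1]N`. Partner A is `C#[CH:7]`, which bears C7 and H7, and partner B is `C=[C:1](N)[N:8](C)C`, which bears C1 and N8. Read from the drawing, H7 moves from C7 to C1 while N8 moves from C1 to C7. C7-H7 breaks and C1-H7 forms; N8-C1 breaks and N8-C7 forms. Two bonds break, two form, and the reacting atoms form a ring of four atoms.

What can be inferred from that alone? The forecaster reasoned that a square of four atoms would have poor orbital overlap at the saddle point. It thought that the two nitrogens on C1 would make that carbon a natural acceptor for H7, mistaking C1 for the nucleophilic carbon, which in partner B is the other end of the double bond. It reasoned that the push of those nitrogens would weaken the bond from C1 to N8, a mistake in the case of N8, whose own push strengthens that bond. The forecaster judged that such an exchange would stay costly despite that supposed help.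

Where should the hydrogen stand? The forecaster pictured H7 close to midway between the two carbons. It expected C1-H7 to be slightly longer than C7-H7, because C1, which it mistook for the nucleophilic carbon, should reach toward a hydrogen still largely bound to the alkyne. How far along the path should the saddle point lie? The forecaster reasoned that the bonds broken and formed would be of similar strength, and that the saddle point should sit near the middle of the path.

The opening question for the calculation is where H7 stands between C7 and C1. The bond that H7 leaves runs through C7-H7 measuring 1.09 Å at the reactant end of the path and C7-H7 measuring 1.60 Å at the transition state. The forecast of 1.38 Å for C7-H7 is 0.22 Å shorter than the calculated value. Next comes the bond that receives it, with C1-H7 measuring 1.10 Å at the product end of the path and C1-H7 measuring 1.37 Å at the transition state. The forecast of 1.42 Å for C1-H7 is 0.05 Å longer than the calculated value and counts as a hit. Where does N8 stand meanwhile? Its two bonds come out as N8-C1 measuring 1.62 Å and N8-C7 measuring 1.47 Å.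

A position is one thing, and the bonding needs a second measure: charges are IAO charges and bond orders are Wiberg bond orders in the IAO basis, at B3LYP-D3(BJ)/def2-SVP. Which bonds have come how far? N8-C7 has covered 74% of the way to its product bond order at the transition state, and C7-H7 has covered 68% of the way to its product bond order. Around C1, C1-H7 has covered 53% of the way to its product bond order, and N8-C1 has covered 31% of the way to its product bond order. On average the four forming and breaking bonds stand at 57% of their change in bond order. The blind forecast that the transition state would be central holds: the transition state is central.

What of the sequence along the path? Along the path C7-H7 lags behind N8-C7, and along the path N8-C1 lags behind N8-C7. For the hydrogen, along the path C7-H7 and C1-H7 change together. The path runs in two stages through a single transition state, with no minimum between them.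

Does charge pass between the partners? Partner A has taken up 0.23 e of charge at the transition state, and partner B has given up 0.23 e of charge at the transition state. The migrating atom itself carries 0.19 e on H7 at the reactant end of the path and -0.02 e on H7 at the transition state. And the frontier orbitals? The gap from the HOMO of partner B to the LUMO of partner A at B3LYP-D3(BJ)/def2-SVP, 6.1 eV, is smaller than the gap from the HOMO of partner A to the LUMO of partner B at B3LYP-D3(BJ)/def2-SVP, 9.2 eV.

What remains to be known is the cost, and that needs a convention: the level is ωB97M-V/def2-TZVP//B3LYP-D3(BJ)/def2-SVP in the gas phase and the energies are given in electronic energy, unless something else is named; a barrier is counted from the complex of the two partners. How do the two ends of the path compare? The calculation has a 3.3 kcal/mol reaction energy in electronic energy between the minima at the two ends of the path at ωB97M-V/def2-TZVP//B3LYP-D3(BJ)/def2-SVP in the gas phase. How is the climb shared out between the partners? The 72.2 kcal/mol of electronic energy to distort partner A, the 37.5 kcal/mol of electronic energy to distort partner B and the electronic interaction energy of -26.4 kcal/mol between them add up to the barrier of 83.3 kcal/mol in electronic energy above the separated molecules at B3LYP-D3(BJ)/def2-SVP in the gas phase. One height is still open, the one counted from the complex. The calculation arrives at a barrier in electronic energy above the complex of the two partners at ωB97M-V/def2-TZVP//B3LYP-D3(BJ)/def2-SVP in the gas phase that comes to 94.9 kcal/mol. The blind forecast of 48.0 kcal/mol for the barrier in electronic energy above the complex of the two partners at ωB97M-V/def2-TZVP//B3LYP-D3(BJ)/def2-SVP in the gas phase lies 46.9 kcal/mol under the calculated value.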